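`[CH2:1]=[N+:3]=[N-:6].CC(=O)N(C)[C:8](C)=[CH2:5]>>CC(=O)N(C)[C@@:8]1(C)[N:6]=[N:3][CH2:1][CH2:5]1`

`[CH2:1]=[N+:3]=[N-:6].C[C:8]([N+](=O)[O-])=[CH2:5]>>C[C@@:8]1([N+](=O)[O-])[N:6]=[N:3][CH2:1][CH2:5]1`

The two reactions drawn here belong to one class: read from left to right, each is a 1,3-dipolar cycloaddition of a diazo compound to an alkene.

The single change between the two structures is the group on C8 of the alkene: the acetyl(methyl)amino member carries an acetyl(methyl)amino group there, joined to C8 through its nitrogen, and the nitro member carries a nitro group, also joined through its nitrogen. All other atoms of the two drawings are identical. The diazo compound in both members is diazomethane, the chain C1, N3, N6, with a formal positive charge on N3 and a formal negative charge on N6. In each alkene, C5 is a methylene carbon doubly bonded to C8, and C8 also bears a methyl group. In both members, two bonds form: C1-C5 joins the carbon of diazomethane to the methylene end of the alkene, and N6-C8 joins the terminal nitrogen to the substituted end. C1-N3 drops to a single bond, and C5-C8 drops to a single bond. The changed group therefore stands directly on a reacting atom, one that gains a new bond to N6. Each product is a ring of five atoms, in the order C1, N3, N6, C8, C5, with a double bond between N3 and N6; C8 carries the methyl group and the member's own group.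

The kind of energy and the medium stay the same throughout: electronic energy, in the gas phase; a gap is called only where it is larger than 1.0 kcal/mol; both members' barriers are counted from the separated molecules; one set of geometries, from B3LYP-D3(BJ)/def2-SVP, serves both levels.

At B3LYP/def2-SVP, the acetyl(methyl)amino member has a barrier of 21.2 kcal/mol and the nitro member one of 11.8 kcal/mol; the gap is 9.4 kcal/mol, and the lower barrier is the nitro member's.

The acetyl(methyl)amino member's barrier stands at 14.0 kcal/mol and the nitro member's at 5.6 kcal/mol at B3LYP-D3(BJ)/def2-SVP; the gap is 8.4 kcal/mol, and the lower barrier is the nitro member's.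

The change from B3LYP/def2-SVP to B3LYP-D3(BJ)/def2-SVP moves the acetyl(methyl)amino member's barrier by -7.2 kcal/mol and the nitro member's by -6.2 kcal/mol: the gap (the nitro member's barrier less the acetyl(methyl)amino member's) goes from -9.4 kcal/mol to -8.4 kcal/mol and so moves by 1.0 kcal/mol.

Over 122 counted pairs, made of 139 reactions of this class, barriers move by 7.0 kcal/mol in the median, gaps by 0.5 kcal/mol, each taken without its sign; in eight of ten pairs the gap moves by 1.1 kcal/mol at most; the order that is called at B3LYP/def2-SVP, in 102 pairs, stands at B3LYP-D3(BJ)/def2-SVP in 97, is turned round in none and is too close to call in 5; this pair is one of those counted.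

With a further pair of the class in view, the estimate of the gap at B3LYP-D3(BJ)/def2-SVP is the gap at B3LYP/def2-SVP, to within 1.1 kcal/mol in eight cases of ten; against a gap's 0.5 kcal/mol, a barrier's own median move is 7.0 kcal/mol: twice as much or more; the 1.1 kcal/mol comes from the spread of the gaps' moves and holds nothing of the error of either level.

This pair's own move of the gap, 1.0 kcal/mol, lies within the 1.1 kcal/mol of eight in ten; the nitro member has the lower barrier at B3LYP/def2-SVP and at B3LYP-D3(BJ)/def2-SVP alike: the order holds.

How often such an estimate holds was counted on some computed cases of the class; for further cases it may hold less often.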